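`CC(=O)O[C:3]1=[C:5](C)[CH2:9][S:2](=O)(=O)[CH2:4]1`

What does swapping the acetoxy group on C3 for a methoxy group do to the loss of sulfur dioxide from this ring? Good question, and we can take it slowly, starting with what the drawings show. The acetoxy member is `CC(=O)O[C:3]1=[C:5](C)[CH2:9][S:2](=O)(=O)[CH2:4]1` and the methoxy member is `CO[C:3]1=[C:5](C)[CH2:9][S:2](=O)(=O)[CH2:4]1`. Each is a five-membered ring holding one sulfur atom with two oxygens on it. Walk round the ring and you meet S2, C4, C3, C5 and C9, and then S2 again. C4 and C9 are the two methylene carbons bound to sulfur. C3 and C5 carry the ring double bond. C5 bears a methyl group, and C3 bears the oxygen of the varied group. Nothing else differs between the two members.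

Now the reaction itself. C4-S2 breaks, C9-S2 breaks, and sulfur dioxide leaves. C3-C4 rises to a double bond, C9-C5 rises to a double bond, and C5-C3 drops to a single bond. The varied group sits on C3, an atom that takes part in two of these changes and stands next to C4, the carbon of a breaking bond.

The forecaster reasoned that a group on C3 able to push electron density into the forming diene should help the transition state. The forecaster judged methoxy to be the stronger donor. It reasoned that the acetoxy oxygen would feed in less, since its lone pair should be pulled into the ester carbonyl. The forecaster expected the methoxy member to reach the transition state more easily. It expected the effect to stay small, since the substituted carbon should count as one bond removed from the breaking bonds.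

What follows is electronic energy at ωB97M-V/def2-TZVP on geometries from B3LYP-D3(BJ)/def2-SVP in the gas phase wherever nothing else is named, with each barrier counted from the reactant at its lowest located minimum. The blind forecast that the methoxy member would have the lower barrier holds: the barrier in electronic energy above the reactant at its lowest located minimum at ωB97M-V/def2-TZVP//B3LYP-D3(BJ)/def2-SVP in the gas phase for the methoxy member, 31.4 kcal/mol, is lower than that for the acetoxy member, 35.3 kcal/mol. On the size of the gap, the blind forecast of 1.5 kcal/mol for the gap by which the methoxy member would lie below the other, both barriers taken in electronic energy above the reactant at its lowest located minimum at ωB97M-V/def2-TZVP//B3LYP-D3(BJ)/def2-SVP in the gas phase, came out 2.4 kcal/mol too small. In the calculation, the barrier in electronic energy above the reactant at its lowest located minimum at ωB97M-V/def2-TZVP//B3LYP-D3(BJ)/def2-SVP in the gas phase of the acetoxy member lies 3.9 kcal/mol above that of the methoxy member. For comparison, the barrier in electronic energy above the reactant at its lowest located minimum at B3LYP-D3(BJ)/def2-SVP in the gas phase for the acetoxy member, 21.3 kcal/mol, is higher than that for the methoxy member, 17.9 kcal/mol.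

Next, let us look inside each transition state. Bond orders are Wiberg bond orders in the IAO basis, at B3LYP-D3(BJ)/def2-SVP. The varied group stands on C3, and C3 is joined to C4. The next bond to ask about is C4-S2. The share of its change in bond order that C4-S2 has made at the transition state of the methoxy member, 36%, is smaller than that at the transition state of the acetoxy member, 58%. The other breaking bond is C9-S2, at the methylene carbon joined to C5. The share of its change in bond order that C9-S2 has made at the transition state of the acetoxy member, 51%, is smaller than that at the transition state of the methoxy member, 57%. Now both bonds at once: the mean share of their change in bond order that the two breaking bonds have made at the transition state of the methoxy member, 46%, is smaller than that at the transition state of the acetoxy member, 55%. How evenly do the two bonds change? The synchronicity at the transition state of the methoxy member, 0.78, is smaller than that at the transition state of the acetoxy member, 0.94. And where on the path does the saddle point stand? The transition state is central in both members.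

The step ends at the open diene and sulfur dioxide. The reaction energy in electronic energy between the separate, relaxed molecules of the two sides at ωB97M-V/def2-TZVP//B3LYP-D3(BJ)/def2-SVP in the gas phase for the methoxy member, 14.5 kcal/mol, is lower than that for the acetoxy member, 18.2 kcal/mol.

Does the share of change made by C4-S2 go along with the barrier in this pair?

In this pair the lower barrier in electronic energy above the reactant at its lowest located minimum at ωB97M-V/def2-TZVP//B3LYP-D3(BJ)/def2-SVP in the gas phase goes with the smaller share of its change in bond order that C4-S2 has made at the transition state.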